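How far along its path does the saddle point of this step lie, and does the step go with the rest of its class?

Start at the reactant end of the path, where every bond still stands as drawn on the left: `N#C[C:9]#[N+:6][N-:3]c1ccccc1.FC(F)(F)[N:5]=[CH2:8]>>N#C[C:9]1=[N:6][N:3](c2ccccc2)[CH2:8][N:5]1C(F)(F)F`. The step drawn here, read from left to right, is a 1,3-dipolar cycloaddition of a nitrile imine to an imine.

Let us go through the left side slowly. The reacting part of the nitrile imine is a chain of three atoms: C9, N6 and N3. C9 is joined to N6 by a triple bond, and N6 is joined to N3 by a single bond. As drawn, N6 carries a formal positive charge and N3 a formal negative charge, and the molecule as a whole is neutral. Each end of this chain bears one group. C9 bears a cyano group, and N3 bears a phenyl ring. N6, the middle atom, bears no group: its two neighbours are C9 and N3.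

Now the imine. N5 and C8 are joined by a double bond. C8 is a methylene end, with two hydrogens and no other group. N5 bears a trifluoromethyl group, so three fluorines sit on the carbon next to N5. This molecule carries no formal charges.

Next, pair up the ends. The step joins C9 to N5, and the new bond C9-N5 forms. It also joins N3 to C8, and the new bond N3-C8 forms. These are the two bonds that form, and nothing drawn breaks. C9-N6 drops to a double bond. N5-C8 drops to a single bond. N6-N3 is drawn as a single bond on both sides of the arrow. At the saddle point the reacting atoms form a ring of five atoms.

Finally, read the right side. The product holds a five-membered ring that runs from C9 through N6, N3, C8 and N5 and back to C9. The formal charges of the left side are gone. C9 keeps its cyano group and is now bonded to both N6 and N5. N3 keeps its phenyl ring and is now bonded to both N6 and C8. N5 keeps its trifluoromethyl group and is bonded to both C8 and C9. C8 remains a methylene, now bonded to N3 and N5.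

At B3LYP-D3(BJ)/def2-SVP in the gas phase: electronic energies, counted from the complex of the two partners; a bond's progress is the share made of its change in Wiberg bond order between the path's two ends. 8.1 kcal/mol up to the saddle point, -49.7 kcal/mol from end to end of the path. At the saddle point C9-N5 measures 2.22 Å (bond order 0.22) and N3-C8 measures 2.29 Å (bond order 0.23). On the mean the two forming bonds have come 23% of their way at the saddle point; the 40 steps of its class computed alike show a median of 21%, eight of ten between 19% and 24%: this step lies at the upper edge of that span, within a point of its end. These steps split at their median reaction energy, -52.4 kcal/mol: the more downhill half has its saddle points at a median of 20%, the other half at 22%: 2 points apart, the more downhill half the less far along, but step by step the tie is weak (a correlation of +0.40 between reaction energy and progress; under +0.50): in this class the two halves do not part clearly; this step is of the less downhill half. Three classes computed alike, in the order of their median reaction energies, each with that median and with the median of how far the bonds have come at its saddle points: this step's own class, 40 steps: -52.4 kcal/mol, 21%; 57 steps of the kind a 1,3-dipolar cycloaddition of a diazo compound to a nitrile: -9.7 kcal/mol, 33%; 58 steps of the kind a loss of dinitrogen from a diazirine to a carbene: +3.0 kcal/mol, 39%. In this step's class the bonds have come within 3 points of the class's median in eight of ten or more of the steps: so much to allow for on a next step of the class. At the more reliable ωB97M-V/def2-TZVP the median reaction energy for the loss of dinitrogen from a diazirine to a carbene would be about -2 kcal/mol in place of +3.0 kcal/mol, so over half of the steps counted for it are downhill, not uphill.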